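The step is `C#C[C:2](=C)[N:8]=C.O=[C:9]=[NH:5]>>C#C[C:2](=C)[NH:5][C:9](=O)[N:8]=C`. In `C#C[C:2](=C)[N:8]=C`, C2 carries an ethynyl group, a methylene end on a double bond, and N8. N8 bears a second methylene end through its own double bond. In `[NH:5]=[C:9]=O`, C9 stands between a doubly bonded oxygen and N5, which holds the one hydrogen.

The product `C#C[C:2](=C)[NH:5][C:9](=O)[N:8]=C` tells which bonds change. C2-N8 breaks. C9-N8 forms, N5-C2 forms, and N5-C9 drops to a single bond. The unit of N5 and C9 thus ends up between C2 and N8. At the saddle point the reacting atoms form a ring of four atoms. That saddle point and the minima on both sides were optimised at B3LYP-D3(BJ)/def2-SVP, and every other level here is a single point on those geometries.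

How high is the barrier at the level of the geometries? The level is B3LYP-D3(BJ)/def2-SVP in the gas phase and the energies are given in electronic energy, unless something else is named; a barrier is counted from the separated molecules. The calculation finds a barrier in electronic energy above the separated molecules at B3LYP-D3(BJ)/def2-SVP in the gas phase that comes to 47.1 kcal/mol.

What does B3LYP/def2-SVP give for this saddle point? The single points yield a barrier in electronic energy above the separated molecules at B3LYP/def2-SVP//B3LYP-D3(BJ)/def2-SVP in the gas phase that comes to 51.4 kcal/mol.

And what does ωB97M-V/def2-TZVP give, with another functional and another basis set? For the same saddle point, the answer is a barrier in electronic energy above the separated molecules at ωB97M-V/def2-TZVP//B3LYP-D3(BJ)/def2-SVP in the gas phase that comes to 51.1 kcal/mol.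

How large are the shifts against the level of the geometries, taken in the same order? At B3LYP-D3(BJ)/def2-SVP, in electronic energy, the D3(BJ) dispersion term lowers the barrier, counted from the separated molecules, by 4.2 kcal/mol. For the remaining level, the step is this one: going from B3LYP-D3(BJ)/def2-SVP to ωB97M-V/def2-TZVP//B3LYP-D3(BJ)/def2-SVP, in electronic energy in the gas phase, raises the barrier, counted from the separated molecules, by 3.9 kcal/mol.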